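The bonds to be made and broken, named by their atom labels, can be read from the reaction as drawn: `N[CH:4]=[O:6].CC[CH:2](C)[NH2:7]>>N[CH2:4][OH:6].[H]/[N:7]=[C:2](/C)CC`. The bonds that change in this step: a carbon-hydrogen bond forms, a hydrogen-oxygen bond forms, a carbon-hydrogen bond breaks, a hydrogen-nitrogen bond breaks, a carbon-nitrogen single bond becomes a double bond and a carbon-oxygen double bond becomes a single bond; the members of its class, steps that start from two molecules, drawn from a public data set and recomputed here, share this pattern. Of a structure only the changing bonds, and which of them have an atom in common, decide on membership; 9 non-hydrogen atoms is the largest member's size.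

Two neutral molecules enter, and no atom in the drawing carries a formal charge. One is formamide: its carbon C4 bears an amino group and one hydrogen and is doubly bonded to O6. The other is sec-butylamine: its carbon C2 bears a methyl group, an ethyl group, H2 and the nitrogen N7, and N7 bears H7 and one further hydrogen. H2 passes from C2 to C4: H2-C2 breaks and C4-H2 forms. H7 passes from N7 to O6: H7-N7 breaks and O6-H7 forms. C2-N7 rises to a double bond, and C4-O6 drops to a single bond. At the saddle point the reacting atoms form a ring of six atoms. The products are two separate molecules. One is aminomethanol, in which C4 now bears two hydrogens, the amino group and a hydroxyl oxygen. The other is the imine of butanone, in which C2 now bears only the methyl group, the ethyl group and the doubly bound N7, and N7 has one hydrogen.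

Gas phase, electronic energies, barriers from the separated molecules; the geometries come from B3LYP-D3(BJ)/def2-SVP. From B3LYP/def2-SVP to B3LYP-D3(BJ)/def2-SVP this step's barrier goes from 43.7 kcal/mol to 38.1 kcal/mol: by -5.6 kcal/mol. Eight of ten of the 47 steps of its class computed alike show a move between -6.1 kcal/mol and -3.6 kcal/mol, with a median of -4.5 kcal/mol: this step lies inside that span. The rule to carry over to a next step of this class computed alike: barrier at B3LYP/def2-SVP plus the class's median gives the barrier at B3LYP-D3(BJ)/def2-SVP, within 1.6 kcal/mol for eight of ten or more of the steps counted. This step's own barriers, 43.7 kcal/mol at B3LYP/def2-SVP and 38.1 kcal/mol at B3LYP-D3(BJ)/def2-SVP, differ by 5.6 kcal/mol; adding the median gives 39.2 kcal/mol and leaves 1.1 kcal/mol: within the allowance. This step belongs to the 47 steps counted.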